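`[CH2:8]=[CH:9][CH:1]=[O:7].CCO[CH:4]=[CH2:5]>>CCO[C@H:4]1[CH2:8][CH:9]=[CH:1][O:7][CH2:5]1`

`FC(F)(F)[C:1]([CH:9]=[CH2:8])=[O:7].CCO[CH:4]=[CH2:5]>>CCO[C@H:4]1[CH2:8][CH:9]=[C:1](C(F)(F)F)[O:7][CH2:5]1`

Taken from left to right as drawn, the one reaction is a hetero-Diels-Alder reaction of a heterodiene with an alkene and so is the other.

In the formyl member and the trifluoroacetyl member alike, the alkene on the left-hand side is the same molecule, with an ethoxy group on C4 and a methylene end at C5. Its partner on the left-hand side is in each case a heterodiene with the chain C8, C9, C1, O7: a carbon-carbon double bond between C8 and C9, a single bond between C9 and C1, and a carbon-oxygen double bond between C1 and O7. The right-hand side of each member is one molecule, a six-membered ring of C4, C8, C9, C1, O7 and C5. It has two new bonds, C8-C4 and O7-C5. C8-C9, C1-O7 and C4-C5 each drop to a single bond, and C9-C1 rises to a double bond. The one group that is changed sits on C1. In the formyl member C1 carries a hydrogen atom on each side of the reaction; in the trifluoroacetyl member it carries a trifluoromethyl group on each side. That group therefore stands directly on an atom whose bonds change, in the open chain on the left-hand side and on the ring on the right-hand side.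

Two reaction energies within 1.0 kcal/mol of each other are too close to call; otherwise the more negative one is named as the lower; a reaction energy is, for both members, the difference between the separate, relaxed molecules of the two sides, left-hand side subtracted from right-hand side; the reaction energies compared are electronic ones, from the single level B3LYP-D3(BJ)/def2-SVP; reactants and products keep their gas-phase structures, and the solvent model is applied to these in a single-point calculation.

For the reaction energy in the gas phase the calculation returns -26.9 kcal/mol for the formyl member and -30.3 kcal/mol for the trifluoroacetyl member; the two differ by 3.4 kcal/mol, with the trifluoroacetyl member the lower.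

In a conductor-like polarizable continuum model of toluene the formyl member shows a reaction energy of -25.1 kcal/mol, the trifluoroacetyl member one of -29.2 kcal/mol; the trifluoroacetyl member's reaction energy is the lower of the two, by 4.1 kcal/mol.

The difference, the trifluoroacetyl member's reaction energy less the formyl member's, is what a formal exchange would cost or give: the trifluoroacetyl member's reaction forwards together with the formyl member's backwards.

On going from the gas phase to the conductor-like model of toluene the reaction energy of the formyl member shifts by +1.8 kcal/mol, the one of the trifluoroacetyl member by +1.1 kcal/mol; that takes the difference from -3.4 kcal/mol to -4.1 kcal/mol: a change of 0.7 kcal/mol.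

From 141 reactions of this class 112 pairs were formed and counted: the median sizes are 1.4 kcal/mol for the shift of a reaction energy and 0.3 kcal/mol for the change of a difference; in eight pairs out of ten the change stays at 0.7 kcal/mol or less; ranking is possible in the gas phase for 76 pairs: in the conductor-like model of toluene the ranking comes out the same in 74, opposite in none, too close to call in 2; that count includes this pair.

In the case of one more pair from this class, the difference in the conductor-like model of toluene can be put equal to the one in the gas phase, a rule that is off by 0.7 kcal/mol or less eight times out of ten; of the 76 ranked pairs the ranking survives in 74; one reaction energy alone shifts by 1.4 kcal/mol in the median, at least double the 0.3 kcal/mol of a difference; whether the continuum model is right in itself, these counts do not say.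

For this pair the rule is off by 0.7 kcal/mol, a miss within the 0.7 kcal/mol that covers eight pairs in ten; the ranking is the same both times: the trifluoroacetyl member lies lower in the gas phase and in the conductor-like model of toluene.

How often such an estimate holds was counted on some computed cases of the class; for further cases it may hold less often.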